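I start with the drawn structures. The diene `[CH2:1]=[CH:2]/[CH:5]=[CH:3]/F` has four carbons in a chain, and fluorine sits on the end carbon C3. The other end, C1, is a plain methylene. The partner `O=C1[CH:6]=[CH:8]C(=O)O1` is a five-membered anhydride ring, and each of C6 and C8 has a carbonyl group next to it.

Which bonds must change? C1-C6 forms. C3-C8 forms. C2-C5 rises to a double bond. C1-C2 drops to a single bond, C5-C3 drops to a single bond, C6-C8 drops to a single bond. The reacting atoms make a ring of six at the saddle point, and this is the exo path. The product is `O=C1OC(=O)[C@H]2CC=C[C@H](F)[C@@H]12`.

Now an estimate from structure alone. The forecaster reasoned that the two carbonyl groups make the anhydride a good partner. It reasoned that fluorine pulls electrons one way and gives them back another, so that it should neither help nor hinder by any margin. The forecaster thought that the diene would first have to twist into the reactive shape, and that this cost should count in the climb. For the energy released, the forecaster argued that trading two pi bonds for two sigma bonds should pay well, and that fluorine should gain from ending on a saturated carbon.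

I need a convention: barriers are counted from the separated molecules; unless something else is named they are given in electronic energy, in the gas phase, at ωB97M-V/def2-TZVP//B3LYP-D3(BJ)/def2-SVP. The saddle point then stands at a barrier of 15.8 kcal/mol in electronic energy above the separated molecules at ωB97M-V/def2-TZVP//B3LYP-D3(BJ)/def2-SVP in the gas phase. On the climb, the blind forecast of 17.0 kcal/mol for the barrier in electronic energy above the separated molecules at ωB97M-V/def2-TZVP//B3LYP-D3(BJ)/def2-SVP in the gas phase was 1.2 kcal/mol too high, which counts as a hit. The blind forecast of -37.0 kcal/mol for the reaction energy in electronic energy between the separate, relaxed molecules of the two sides at ωB97M-V/def2-TZVP//B3LYP-D3(BJ)/def2-SVP in the gas phase was 9.1 kcal/mol too high.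

Next I change the kind of energy, one step at a time. Going from electronic energy to electronic energy with zero-point energy at B3LYP-D3(BJ)/def2-SVP in the gas phase raises the barrier, counted from the separated molecules, by 1.7 kcal/mol. Going from electronic energy to enthalpy at B3LYP-D3(BJ)/def2-SVP in the gas phase moves the barrier, counted from the separated molecules, by 0.9 kcal/mol, which counts as about the same. Free energy comes next: going from electronic energy to free energy (harmonic, 1 atm) at B3LYP-D3(BJ)/def2-SVP in the gas phase raises the barrier, counted from the separated molecules, by 14.4 kcal/mol.

The soft vibrations need a word. After Grimme, each vibration's entropy is placed between that of a harmonic oscillator and that of a free rotor, nearer the rotor the softer the vibration, while zero-point energy and enthalpy stay harmonic. With that treatment, going from electronic energy to free energy (low modes after Grimme, 1 atm) at B3LYP-D3(BJ)/def2-SVP in the gas phase raises the barrier, counted from the separated molecules, by 14.9 kcal/mol. Changing the standard state as well, I arrive at a barrier of 28.8 kcal/mol in free energy (low modes after Grimme, 1 M) above the separated molecules at ωB97M-V/def2-TZVP//B3LYP-D3(BJ)/def2-SVP in the gas phase.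

Finally I keep the geometries and swap the level: the barrier in electronic energy above the separated molecules in the gas phase, always with the saddle point and the minima on both sides as optimised at B3LYP-D3(BJ)/def2-SVP, comes to 8.9 kcal/mol at B3LYP-D3(BJ)/def2-SVP, 17.8 kcal/mol at B3LYP/6-31G(d), 12.8 kcal/mol at B3LYP-D3(BJ)/def2-TZVP, 15.4 kcal/mol at ωB97X-D/6-311+G(d,p) and 15.8 kcal/mol at ωB97M-V/def2-TZVP.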